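`CC[C:3]#[N+:5][O-:2].C[C:7]#[C:6]C=O`

Let us put on the board the ring of five atoms in which the bonds change: C3, N5 and O2 from one molecule, C6 and C7 from the other. The whole reaction, with those labels, is `CC[C:3]#[N+:5][O-:2].C[C:7]#[C:6]C=O>>CC[c:3]1[n:5][o:2][c:6](C=O)[c:7]1C`. As drawn, from left to right, this step is a 1,3-dipolar cycloaddition of a nitrile oxide to an alkyne.

Take the left-hand molecule, `CC[C:3]#[N+:5][O-:2]`. An ethyl group sits on C3, C3 is triply bonded to N5, N5 carries a formal positive charge, and O2, bonded to N5, carries a formal negative charge. The other molecule, `C[C:7]#[C:6]C=O`, is a short chain: a methyl group on C7, a triple bond from C7 to C6, and an aldehyde group on C6.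

Now we look across the arrow to `CC[c:3]1[n:5][o:2][c:6](C=O)[c:7]1C`. Two bonds form, C3-C7 and O2-C6, and they close the ring of the drawing. C3 keeps its ethyl group, C7 its methyl group and C6 its aldehyde group. On the left C3-N5 and C7-C6 stand as triple bonds; on the right both stand inside the ring. The formal charges on N5 and O2 stand on the left alone.

That is what the drawings tell us, and from here we follow the path from the reactant end toward the product end. We fix our terms on the board. Unless something else is named, an energy here is an electronic energy at B3LYP-D3(BJ)/def2-SVP in the gas phase and a barrier is counted from the complex of the two partners. By bond order is meant the Wiberg bond order in the IAO basis, by charge the IAO charge.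

The path runs in one stage. Where on that path does the transition state lie? The transition state comes at 24% of the stretch of the path in which the bonds change. How far have the two forming bonds come there? Early or late is judged here by the bond orders: on average the two forming bonds have come 20% of their way at the transition state (early under 40%, late over 60%), which makes it early; the place on the way, in per cent of the stretch, is a second measure. And how high is that saddle point? In the calculation, the climb to it is a 14.9 kcal/mol barrier in electronic energy above the complex of the two partners at B3LYP-D3(BJ)/def2-SVP in the gas phase. Set right beside it stands an 18.4 kcal/mol barrier in electronic energy above the complex of the two partners at ωB97M-V/def2-TZVP//B3LYP-D3(BJ)/def2-SVP in the gas phase.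

Now the two sides of the ring: C3 bonds to C7 on one side, and O2 bonds to C6 on the other. Do these two bonds change together, or one after the other? Along the path O2-C6 lags behind C3-C7. C3-C7 reaches half of its change at 41% of the stretch of the path in which the bonds change, and O2-C6 reaches half of its change at 61% of that stretch.

The two bonds to watch on the board are C3-C7 and O2-C6, and the point at 48% of the stretch of the path in which the bonds change has an electronic energy at B3LYP-D3(BJ)/def2-SVP in the gas phase of 3.6 kcal/mol above the complex of the two partners, with 1.78 Å for C3-C7 (bond order 0.74), 2.20 Å for O2-C6 (0.42). We stay with C3-C7 and O2-C6, and the point at 96% of that stretch has an energy of -52.3 kcal/mol, with 1.48 Å for C3-C7 (bond order 1.14), 1.50 Å for O2-C6 (1.00).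

The point at 96% of that stretch is not the path's end: its energy stands 25.2 kcal/mol above the minimum at the product end of the path. For the whole step the calculation gives a reaction energy that comes to -77.5 kcal/mol in electronic energy between the minima at the two ends of the path at B3LYP-D3(BJ)/def2-SVP in the gas phase.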